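Study notes, two reactions side by side: the first reaction, `[H]/N=C(\C#N)[O:1][CH2:9][CH3:7]>>[H]/N=C(\C#N)[O+:1]=[CH-:9].[CH4:7]`, and the second reaction, `N[NH:4][CH2:8][NH:10][CH2:2]O>>N[NH:4][CH2:2]O.[NH:10]=[CH2:8]`. Which barrier stands higher, the one for the cyano imidate shedding methane or the one for the hydrazine-capped chain shedding the imine, and by how much in electronic energy and in free energy?

Start with the imidate, `[H]/N=C(\C#N)[O:1][CH2:9][CH3:7]`. Its central carbon has three neighbours: a cyano group, an imine nitrogen with its own hydrogen, and O1. O1 links that carbon to an ethyl group. C9 is the methylene carbon bound to O1, C7 is the methyl carbon bound to C9, and H9 is one of the hydrogens on C9. Now trace the atoms across the arrow. H9 ends up on C7: C7-H9 forms and C9-H9 breaks. C7-C9 breaks too, so the two carbons of the ethyl group part company. C7 keeps its own hydrogens, and with H9 added it departs as methane, `C`. What remains is `[H]/N=C(\C#N)[O+:1]=[CH-:9]`. The imine and the cyano group stand untouched there, and the central carbon keeps all three neighbours. C9 keeps its other hydrogen and stays on O1. C9-O1 rises to a double bond, and the drawing puts a formal plus charge on O1 and a formal minus charge on C9. At the saddle point three of the four named atoms form a ring, and a bond that changes lies outside it.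

The second reaction starts from an open chain, `N[NH:4][CH2:8][NH:10][CH2:2]O`. Walk along it: a terminal amino group, then N4 with its hydrogen, then the methylene carbon C8, then N10 with its hydrogen, then the methylene carbon C2, and a hydroxyl group at the end. The bonds that change all run between carbon and nitrogen. C2 swaps one nitrogen for another and takes its hydroxyl group along: C2-N4 forms and C2-N10 breaks. C8-N4 breaks too, and that frees the middle of the chain. C8-N10 rises to a double bond. Those two atoms, each with its hydrogens, depart as the imine, `C=N`. What remains is `N[NH:4][CH2:2]O`: the hydrazine unit now has N4 bound to C2, and the hydroxyl group still sits on C2. The amino group at one end keeps its bonds, and so does the hydroxyl group at the other. At the saddle point the reacting atoms form a ring of four atoms.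

Now lay the two drawings next to each other. In each, two bonds break, one bond forms, and one pair of atoms stays joined and ends with a double bond between them. Each sheds an uncharged molecule, methane in the first reaction and the imine in the second. The atom that changes partners is a hydrogen in the first reaction and a carbon carrying a hydroxyl group in the second. The first molecule carries a cyano group and an imine from the start, and its hydrogens sit on the imine nitrogen and the ethyl group. The second molecule is all single bonds at the start, and its hydrogens sit on nitrogens, on methylene carbons and on the hydroxyl oxygen. The fragment from the imidate is drawn with formal charges, while the products of the chain are drawn with none.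

Side by side, in the first reaction a hydrogen is among the atoms whose bonds form or break, in the second reaction none is; both start from one molecule and end as more than one; the two are paired because their electronic barriers lie within 5.0 kcal/mol, their heavy atoms within three, they share no molecule and are not of one class.

All barriers here stand at ωB97M-V/def2-TZVP on geometries from B3LYP-D3(BJ)/def2-SVP in the gas phase; each barrier is counted from the minimum at the reactant end of the path. Temperature 298.15 K; zero-point and thermal terms from a frequency calculation at B3LYP-D3(BJ)/def2-SVP.

For the first reaction, in kcal/mol: 95.8 in electronic energy, 90.3 with zero-point energy, 90.7 as an enthalpy, 89.6 as a free energy (harmonic, 1 atm), 89.8 as a free energy (low modes after Grimme, 1 M).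

The second reaction's barrier in kcal/mol: electronic energy 91.2; with zero-point energy 87.6; enthalpy 87.8; free energy (harmonic, 1 atm) 87.5; free energy (low modes after Grimme, 1 M) 87.4.

From 1 atm to 1 M neither free-energy barrier moves: in each reaction one species becomes one saddle point. What is left of the last step once the standard state is set aside, +0.2 in the first reaction and -0.1 kcal/mol in the second, is the low modes' treatment after Grimme.

The first reaction's barrier is the higher in both: by 4.6 kcal/mol in electronic energy and by 2.4 kcal/mol in free energy (low modes after Grimme, 1 M), a gap narrower by 2.2 kcal/mol. Zero-point energy gives -1.9, the step to enthalpy +0.2, the step to free energy -0.8 and the last step +0.3 kcal/mol to the first reaction's barrier less the second's; a plus raises the first reaction's barrier against the second's. Of the four steps zero-point energy moves the gap most; that step leads in 81 of every 100 pairs of this kind (a hydrogen at the changing bonds in one reaction alone; both from one molecule to more than one) chosen as this one is, computed alike, in which one step leads at all. Adding zero-point energy moves the first reaction's barrier by -5.5 and the second reaction's by -3.6 kcal/mol: the first reaction's step is the lower.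

In the drawing of the imidate, C9-H9 sits on the methylene carbon bound to O1. Counted off the drawings, the first reaction has six bonds to hydrogen at its start and the second nine. The first reaction has six modes above 2,500 cm-1 in the reactant and five at the saddle point; the second has nine and nine; in both the first count equals the number of bonds to hydrogen atoms; C9-H9, the one bond to hydrogen that breaks in the first reaction, stands beside one such mode that is missing at its saddle point; the second reaction has no bond to hydrogen that breaks and keeps every such mode. Of the two zero-point steps the modes above 2,500 cm-1 give -4.3 in the first reaction and 0.0 kcal/mol in the second, the lower in the first reaction; all other modes together give -1.2 in the first and -3.6 kcal/mol in the second. As in 82 of 100 pairs of this kind, the reaction with a hydrogen among the atoms whose bonds form or break has the lower zero-point step; this share is counted over all pairs of the kind, and asks only which zero-point step is the lower. Stretches of bonds to hydrogen make up the modes above 2,500 cm-1; the first reaction's saddle point has one such stretch fewer than the reactant, that of the bond to hydrogen that breaks, and that stretch's zero-point energy comes off the barrier; the modes above 2,500 cm-1 put 4.3 kcal/mol between the two zero-point steps, and all other modes together close 2.4 kcal/mol of that gap again.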